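Question: for the step `C1[CH:5][C@@]2([C@H]([C@@H](C(=C)CC2)O)OC)[C@H](C(C)C)C1.N#C[CH:8]=[CH2:1]>>C([C@@H]1CC[C@@H:5]([C@]21[C@@H](OC)[C@H](O)C(CC2)=C)[CH2:1][CH:8]C#N)(C)C`, how long is the forming bond at the transition state and what is the barrier?

Answer: C5 is a carbon of the five-membered ring that bears one hydrogen and the unpaired electron, and it is bonded directly to the spiro carbon shared with the six-membered ring. The other ring neighbour of that spiro carbon carries the isopropyl group. C1 is the methylene end of the alkene, and C8 carries the cyano group. C5-C1 forms and C1-C8 falls to a single bond. In the product the unpaired electron sits on C8. The step is an addition of a carbon radical to an alkene bearing an acceptor group.

From these structures the forecaster reasoned that a secondary alkyl radical should be fairly nucleophilic and that the cyano group should lower the acceptor orbital of the alkene. That polar matching would keep the intrinsic barrier small. The forecaster expected repulsion from the substituents beside the radical centre to add to the barrier. It reasoned that the partners would attract each other and would lose part of that attraction at the saddle point, so the barrier should be larger than the nearly negligible value expected for separated partners. The forecaster expected a clearly exothermic step with an early transition state and a long forming bond. It judged that exothermicity should stretch that bond and that hindrance should hardly matter for the distance.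

In what follows, the scale is gas-phase electronic energy, from the complex of the two partners. The energies and geometries rest on the neural network potential OrbMol v2.

The optimised transition state has C5-C1 measuring 2.29 Å at the saddle. The guess of 2.32 Å for C5-C1 is 0.03 Å longer than the calculated value. The product shows a C5-C1 separation of 1.54 Å at the path's end. For the alkene bond, the three structures give a C1-C8 separation of 1.33 Å at the reactant end, a C1-C8 distance of 1.36 Å in the transition structure and a C1-C8 distance of 1.49 Å at the product end of the path.

How high is the climb? The calculation arrives at a barrier that comes to 7.1 kcal/mol. On its height, the blind forecast of 7.0 kcal/mol for the barrier lies 0.1 kcal/mol under the calculated value. Next comes a -24.0 kcal/mol reaction energy between the minima at either end. Just one starting conformer and arrangement of the partners was followed. The potential stands in for ωB97M-V with def2-TZVPD.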